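The forecaster thought first of a retro-ene fragmentation on seeing `C=C(C)CC(C)(C)NO`. I want to retrace that before I look at any number.

I read the drawing myself. In `C[C:7](=[CH2:4])[CH2:3][C:9](C)(NO)[CH3:8]` a methyl hydrogen, H8, is bonded to C8. C8 is bonded to C9, and C9 carries the hydroxylamino group and one further methyl group. C9 is bonded to C3, C3 to C7, and C7 is drawn with a double bond to C4. The products are `[CH2:3]=[C:7](C)[CH3:4]` and `[CH2:8]=[C:9](C)NO`. So C4-H8 forms. C8-H8 breaks. C9-C3 breaks. C9-C8 rises to a double bond, and so does C7-C3. C4-C7 drops to a single bond. The reacting atoms form a ring of six at the transition state.

Now the forecaster's reasoning. The forecaster reasoned that all-carbon steps of this type have high barriers. It thought the nitrogen on C9 would stabilise positive character that builds there as C9-C3 stretches. It reasoned that the quaternary centre weakens that bond and that the methyl group on C7 supports the allyl-like fragment. The forecaster assumed that the functional gives somewhat low barriers for steps of this type. The barrier was therefore expected to sit below the unassisted value.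

For the geometry, the forecaster pictured a substantially stretched carbon-carbon bond. With help from nitrogen, the cleavage of C9-C3 should be further along than the hydrogen transfer, and the forecaster guessed its length on that ground. The hydrogen was expected to sit roughly in the middle between C8 and C4. The forecaster judged the step to be endothermic, so it expected H8 slightly beyond the middle, away from C8. From an endothermic step with both breaking bonds advanced, the forecaster concluded that the transition state would be late.

Bond orders (Wiberg, IAO basis) and IAO charges are ours, at B3LYP-D3(BJ)/def2-SVP on the geometries of the RGD1 data set. The saddle point and the energies are that set's own: electronic energies at B3LYP-D3/TZVP in the gas phase, each side as the set optimised it, each molecule on its own. The set assigned the saddle point to this reaction with a trained classifier, and it reports no path followed from it at a DFT level.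

I take the geometry first. For the breaking carbon-hydrogen bond, the optimised saddle point has C8-H8 at 1.40 Å at the transition state. The forecast of 1.38 Å for C8-H8 was 0.02 Å too short, which counts as a hit. Its partner is the new bond to C4: C4-H8 at the transition state, 1.38 Å, and C8-H8, 1.40 Å, are about the same.

Next the carbon-carbon bond. The same structure shows C9-C3 at 2.24 Å at the transition state. On that distance: the forecast of 2.15 Å for C9-C3 was 0.09 Å too short, which counts as a hit.

Then the bond orders. I find a bond order of 0.46 for C4-H8 and a bond order of 0.46 for C8-H8. For the hydrogen's two bonds, C8-H8 and C4-H8 are about equally far along at the transition state. For the carbon-carbon bond, C9-C3 stands at 60% of its change in bond order at the transition state. Over the set, on average the three forming and breaking bonds stand at 54% of their change in bond order. The analysis also yields a synchronicity of 0.94 at the transition state.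

Where does that place the saddle point? The blind forecast that the transition state would be late does not hold: the transition state is central.

Now the energies. The calculation gives a 17.5 kcal/mol reaction energy. For the way back there is a reverse barrier of 37.5 kcal/mol above the separate products. The forward climb is a barrier above the reactant that comes to 55.0 kcal/mol. As for the height, the blind forecast of 50.0 kcal/mol for the barrier was 5.0 kcal/mol too low.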